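`C[N:5](C)[CH:4](C)[NH:6][OH:3]`

Both reactions share one skeleton. C4 carries a methyl group, the amine nitrogen N5 and the nitrogen N6, and N6 carries the hydroxyl oxygen O3. In both products N5 is bonded to N6 and O3 is bonded to C4. Four bonds change: N5-N6 forms, C4-O3 forms, C4-N5 breaks and N6-O3 breaks. The four reacting atoms make a ring of four at the saddle point.

What is changed? Only the group on N5. In the methyl member, `C[N:5](C)[CH:4](C)[NH:6][OH:3]>>C[N:5](C)[NH:6][CH:4](C)[OH:3]`, N5 bears two methyl groups. In the hydrogen member, `C[NH:5][CH:4](C)[NH:6][OH:3]>>C[NH:5][NH:6][CH:4](C)[OH:3]`, one of them is replaced by hydrogen. The varied group sits directly on a reacting atom: N5 gives up its bond to C4 and receives one to N6.

What does this do to the height of the barrier? On conventions, what follows is electronic energy at B3LYP-D3/TZVP in the gas phase wherever nothing else is named, with each barrier counted from the reactant as the data set optimised it on its own. The energies are the RGD1 data set's own, at B3LYP-D3/TZVP; the set assigned each saddle point to its reaction with a trained classifier and reports no path followed from any of them at a DFT level; bond orders and charges are ours, at B3LYP-D3(BJ)/def2-SVP on the data set's geometries. The calculation gives this result: going from the hydrogen member to the methyl member lowers the barrier in electronic energy at B3LYP-D3/TZVP in the gas phase (above the reactant as the data set optimised it on its own) by 3.6 kcal/mol, from 69.2 kcal/mol to 65.6 kcal/mol.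

How do the two bonds at N5 look at each saddle point? A word on the measure: the bond orders are of Wiberg's kind, in the IAO basis, at B3LYP-D3(BJ)/def2-SVP on the data set's geometries. For the new bond to N6, the calculation finds that the share of its change in bond order that N6-N5 has made at the transition state of the hydrogen member, 71%, and the share of its change in bond order that N5-N6 has made at the transition state of the methyl member, 67%, are about the same, and N6-N5 at the transition state of the hydrogen member, 1.66 Å, and N5-N6 at the transition state of the methyl member, 1.66 Å, are about the same. For the bond to C4, the calculation finds that the share of its change in bond order that C4-N5 has made at the transition state of the hydrogen member, 37%, and that at the transition state of the methyl member, 35%, are about the same, and C4-N5 at the transition state of the hydrogen member, 1.67 Å, and that bond at the transition state of the methyl member, 1.67 Å, are about the same.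

Which of these two has changed further within each member? By the calculation, at the transition state of the methyl member, C4-N5 is less advanced than N5-N6, and N6-N5 is further along than C4-N5 at the transition state of the hydrogen member.

What of the two bonds at O3, one atom removed from the varied group? For N6-O3 the calculation finds that the share of its change in bond order that N6-O3 has made at the transition state of the hydrogen member, 82%, and that at the transition state of the methyl member, 83%, are about the same, and N6-O3 at the transition state of the hydrogen member, 2.24 Å, and that bond at the transition state of the methyl member, 2.24 Å, are about the same. For C4-O3 it finds that the share of its change in bond order that C4-O3 has made at the transition state of the hydrogen member, 19%, and that at the transition state of the methyl member, 18%, are about the same, and C4-O3 at the transition state of the hydrogen member, 2.19 Å, and that bond at the transition state of the methyl member, 2.21 Å, are about the same.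

How do the oxygen's two bonds stand against each other? By the calculation, at the transition state of the methyl member, C4-O3 is less advanced than N6-O3, and at the transition state of the hydrogen member, N6-O3 is further along than C4-O3.

Where does the saddle point lie between the two sides? The calculation finds that the transition state is central in both members.

What energy separates product and reactant in each case? The calculation finds that the reaction energy in electronic energy at B3LYP-D3/TZVP in the gas phase (between the molecules of the two sides, each as the data set optimised it on its own) for the methyl member, -16.7 kcal/mol, is lower than that for the hydrogen member, -14.2 kcal/mol.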